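The forecaster could see the drawn structures, the list of bonds that change, the level of theory and the medium; it could see no number of the calculation. The reactant `[H]/[N:2]=[CH:4]/[C:8](=C)[C:3](C)([NH2:7])O` carries an imine nitrogen N2, doubly bonded to C4. C4 is joined to C8, which bears a terminal methylene group. C8 is joined to C3, a carbon that holds a methyl group, a hydroxyl group and the amino nitrogen N7 with its hydrogen H7. In the step, N7-H7 breaks, N2-H7 forms and C3-C8 breaks. The six atoms H7, N7, C3, C8, C4 and N2 close a ring at the transition state. The molecule falls into two fragments, `[H]/[N:7]=[C:3](\C)O` and `C=[C:8]=[CH:4][NH2:2]`. In the fragment with C3, the bond C3-N7 rises to a double bond. In the other fragment, C4-C8 rises to a double bond and N2-C4 drops to a single bond, so that C8 stands between two double bonds.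

The forecaster reasoned that the hydroxyl and amino groups on C3 would support the developing double bond to N7 and so help the cleavage. It reasoned that the cumulated double bonds of the second fragment would cost energy, so that the step should run toward products that lie above the reactant. From this the forecaster concluded that the transition state should be displaced toward the products. A fragmentation of this ring type was expected to demand a large barrier in the gas phase, and the energy cost of the products was expected to push it up further. For the geometry the forecaster argued that C3-C8 should be stretched beyond a normal single bond. It pictured H7 close to the midpoint of its transfer, so that N7-H7 should be clearly elongated.

The geometry comes next. The starting minimum has an N7-H7 distance of 1.02 Å at the reactant end of the path and a C3-C8 distance of 1.54 Å. At the saddle point the calculation gives lengths of 1.26 Å for N2-H7 and 1.31 Å for N7-H7 and 2.16 Å for C3-C8 at the transition state. The motion across the saddle point belongs to a single imaginary frequency of 1395i cm-1; within it, N7-H7 makes up 52% of the stretching of the three forming and breaking bonds in the imaginary mode, and N2-H7 makes up 48% of the stretching of the three forming and breaking bonds in the imaginary mode. For C3-C8 the calculation finds that C3-C8 makes up 1% of the stretching of the three forming and breaking bonds in the imaginary mode.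

How far has each bond come at this point? For the measures used, the charges are IAO charges and the bond orders are of Wiberg's kind, in the IAO basis, at B3LYP-D3(BJ)/def2-SVP. By these measures N7-H7 stands at 55% of its change in bond order at the transition state, and N2-H7 stands at 55% of its change in bond order. For the carbon-carbon bond, C3-C8 stands at 62% of its change in bond order. Over all of them, the three forming and breaking bonds have made 57% of their change in bond order on average. As for the course of the path, along the path the bonds change in one stage.

The energies remain. On the convention, what follows is electronic energy at ωB97M-V/def2-TZVP on geometries from B3LYP-D3(BJ)/def2-SVP in the gas phase wherever nothing else is named, with each barrier counted from the minimum at the reactant end of the path. For the climb the calculation gives a barrier of 50.8 kcal/mol in electronic energy above the minimum at the reactant end of the path at ωB97M-V/def2-TZVP//B3LYP-D3(BJ)/def2-SVP in the gas phase. For the step as a whole it gives a reaction energy of 14.5 kcal/mol in electronic energy between the minima at the two ends of the path at ωB97M-V/def2-TZVP//B3LYP-D3(BJ)/def2-SVP in the gas phase.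

The items of the forecast can now be taken one by one. On the barrier: the blind forecast of 48.0 kcal/mol for the barrier in electronic energy above the minimum at the reactant end of the path at ωB97M-V/def2-TZVP//B3LYP-D3(BJ)/def2-SVP in the gas phase came out 2.8 kcal/mol too low. On the position of the transition state: the blind forecast that the transition state would be late does not hold: the transition state is central. On the bond from N7 to the hydrogen: the blind forecast of 1.32 Å for N7-H7 at the transition state came out 0.01 Å too long, which counts as a hit. On the carbon-carbon bond: the forecast of 2.15 Å for C3-C8 came out 0.01 Å too short, which counts as a hit.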